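Question: what does "the barrier" of this step mean, and how high is it?

Two bonds have to be made in `COC/[CH:1]=[N+:8]1/CCC(=O)[N-:6]1.[CH2:2]=[O:4]>>COC[C@@H:1]1[N:8]2CCC(=O)[N:6]2[O:4][CH2:2]1`: C1-C2 and N6-O4. C1-N8 drops to a single bond, and C2-O4 drops to a single bond. C2 and O4 are the carbon and the oxygen of formaldehyde. In the other reactant, N8 carries a positive formal charge and N6 a negative one, and both charges are gone in the product. The new ring runs through C1, C2, O4, N6 and N8. The product holds two five-membered rings that share a nitrogen-nitrogen bond. As drawn, from left to right, this step is a 1,3-dipolar cycloaddition of an azomethine imine to a carbonyl group. This way round is one of two ways in which these two partners could add; calculation alone does not settle which way such partners take in an experiment.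

How high is the climb to the saddle point of this step? Which number comes out when the kind of energy changes, and which when the level of theory or the medium changes?

To fix the terms, here the level is ωB97M-V/def2-TZVP//B3LYP-D3(BJ)/def2-SVP in the gas phase, energies are told in electronic energy and a barrier is measured from the separated molecules, save where something else is named. On that footing the step has an 18.2 kcal/mol barrier above the separated molecules, in electronic energy at ωB97M-V/def2-TZVP//B3LYP-D3(BJ)/def2-SVP in the gas phase. The ladder of energy kinds starts from this bare value.

Zero-point energy is the vibrational energy that a molecule keeps even in its lowest vibrational state. With it included, the same saddle point carries a 21.4 kcal/mol barrier above the separated molecules, in electronic energy with zero-point energy at ωB97M-V/def2-TZVP//B3LYP-D3(BJ)/def2-SVP in the gas phase. The next kind is enthalpy, and there the step has a 20.0 kcal/mol barrier above the separated molecules, in enthalpy at ωB97M-V/def2-TZVP//B3LYP-D3(BJ)/def2-SVP in the gas phase. Free energy in its harmonic form gives a 33.6 kcal/mol barrier above the separated molecules, in free energy (harmonic, 1 atm) at ωB97M-V/def2-TZVP//B3LYP-D3(BJ)/def2-SVP in the gas phase. Treating the low modes after Grimme gives a 33.5 kcal/mol barrier above the separated molecules, in free energy (low modes after Grimme, 1 atm) at ωB97M-V/def2-TZVP//B3LYP-D3(BJ)/def2-SVP in the gas phase. The standard state is the last term to change, and the harmonic treatment then comes to a 31.7 kcal/mol barrier above the separated molecules, in free energy (harmonic, 1 M) at ωB97M-V/def2-TZVP//B3LYP-D3(BJ)/def2-SVP in the gas phase. The treatment after Grimme comes to a 31.6 kcal/mol barrier above the separated molecules, in free energy (low modes after Grimme, 1 M) at ωB97M-V/def2-TZVP//B3LYP-D3(BJ)/def2-SVP in the gas phase.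

The geometries themselves come from another level, and the ladder has its rungs there too. At B3LYP-D3(BJ)/def2-SVP in the gas phase, electronic energy with zero-point energy in place of electronic energy raises the barrier, counted from the separated molecules, by 3.2 kcal/mol. Further up the same ladder, at B3LYP-D3(BJ)/def2-SVP in the gas phase, free energy (low modes after Grimme, 1 atm) in place of electronic energy raises the barrier, counted from the separated molecules, by 15.3 kcal/mol.

Now the kind of energy and the structures stay fixed, and only the level of theory changes. In that comparison, the barrier in electronic energy above the separated molecules in the gas phase, always with the saddle point and the minima on both sides as optimised at B3LYP-D3(BJ)/def2-SVP, comes to 13.6 kcal/mol at B3LYP-D3(BJ)/def2-SVP, 18.7 kcal/mol at M06-2X/6-311+G(d,p), 11.3 kcal/mol at PBE0-D3(BJ)/def2-SVP and 18.2 kcal/mol at ωB97M-V/def2-TZVP. Set against the geometry's own level, going from B3LYP-D3(BJ)/def2-SVP to M06-2X/6-311+G(d,p)//B3LYP-D3(BJ)/def2-SVP, in electronic energy in the gas phase, raises the barrier, counted from the separated molecules, by 5.1 kcal/mol. On the same comparison, going from B3LYP-D3(BJ)/def2-SVP to PBE0-D3(BJ)/def2-SVP//B3LYP-D3(BJ)/def2-SVP, in electronic energy in the gas phase, lowers the barrier, counted from the separated molecules, by 2.3 kcal/mol.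

The medium is the last thing to change, with two solvents, each in two continuum models. The barrier, counted from the separated molecules, rises by 2.4 kcal/mol on the way from the gas phase into a conductor-like polarizable continuum model of acetonitrile, at B3LYP-D3(BJ)/def2-SVP, in electronic energy. With the second model of that solvent, the barrier, counted from the separated molecules, moves by 1.0 kcal/mol on the way from the gas phase into the SMD (solvation model based on density) continuum model of acetonitrile, at B3LYP-D3(BJ)/def2-SVP, in electronic energy: the two values count as about the same. The other solvent takes the same two models. The barrier, counted from the separated molecules, rises by 1.4 kcal/mol on the way from the gas phase into a conductor-like polarizable continuum model of toluene, at B3LYP-D3(BJ)/def2-SVP, in electronic energy. With its second model, the barrier, counted from the separated molecules, moves by 0.3 kcal/mol on the way from the gas phase into the SMD (solvation model based on density) continuum model of toluene, at B3LYP-D3(BJ)/def2-SVP, in electronic energy: the two values count as about the same.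

That leaves the place where the step leads. The step shows a 12.9 kcal/mol reaction energy between the minima at the two ends of the path, in electronic energy at ωB97M-V/def2-TZVP//B3LYP-D3(BJ)/def2-SVP in the gas phase. The step also shows a 19.7 kcal/mol reaction energy between the minima at the two ends of the path, in electronic energy at B3LYP-D3(BJ)/def2-SVP in the gas phase.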